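Which bonds change in `CO[C@H:2]1[CH:5]=[C:6](c2cccnc2)[C:8]1=O>>CO/[CH:2]=[CH:5]\[C:6](c1cccnc1)=[C:8]=O`, and how high is the barrier to that change?

Begin with what has to be broken and what has to be made. C8-C2 breaks, and it is the one bond lost outright. No new bond forms between atoms that were unconnected: the chain C2, C5, C6, C8 stays linked from end to end, and it simply stops being closed. The remaining changes are changes of order along that chain. C8-C6 rises to a double bond. C5-C2 rises to a double bond. C6-C5 drops to a single bond.

Let us take the structures slowly, and you will see how these changes belong to one another. The reactant is a cyclobutenone, a four-membered ring made entirely of carbon atoms. C8 is its carbonyl carbon. C2 is the saturated carbon next to it, and it bears a methoxy group and a hydrogen. C5 bears a hydrogen, C6 bears the pyridine ring, and the double bond of the reactant as drawn joins C5 and C6.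

Now do the bookkeeping of electrons. The pair taken from C8-C2 goes to C5-C2, and the pair taken from C6-C5 goes to C8-C6, so the count of bonds balances. What comes out is a ketene: C8 now carries two double bonds, one to C6 and one to its oxygen. C2 is now an alkene carbon, and the stereocentre that it was in the reactant is gone. The product is drawn with the methoxy group and C6 on the same side of the C5-C2 double bond. The pyridine ring and the methoxy group keep all their own bonds. No atom enters or leaves, so the product is an isomer of the reactant, and the question left is the height of the pass between them.

Each number in a solvent rests on single points at the gas-phase geometries, in electronic energy at B3LYP-D3(BJ)/def2-SVP, and is set against the gas phase; the barrier is counted from the minimum at the reactant end of the path; up to 0.5 kcal/mol counts as about the same. The calculation finds a barrier of 31.9 kcal/mol in the gas phase for the opening of this ring. With the conductor-like model, acetonitrile raises the barrier by 0.8 kcal/mol; toluene raises it by 0.5 kcal/mol: the second counts as about the same as in the gas phase. With SMD, acetonitrile raises the barrier by 1.3 kcal/mol; toluene raises it by 1.1 kcal/mol. The two continuum models part most for toluene: SMD gives a barrier 0.6 kcal/mol higher than the conductor-like model. The charges are IAO charges. The labelled atoms are, as drawn, the saturated carbon C2, the two alkene carbons C5 and C6, and the carbonyl carbon C8; at them C8-C2 breaks, C8-C6 and C5-C2 rise to double bonds, and C6-C5 drops to a single bond. The labelled atoms bear about as much charge, whatever its sign, at the transition state as at the reactant end of the path. Take 100 steps computed alike whose labelled atoms bear about as much charge, signs aside, at the transition state: acetonitrile in the conductor-like model lowers the barrier in 48 of them, leaves it about the same in 35 and raises it in 17; this step is among the 17 with the higher barrier; in SMD acetonitrile raises this step's barrier.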